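Let us put the acetyl case on the board: `C/[N+:7]([CH2-:6])=[CH:2]/[C:4](C)=[O:10].Br[C:1]#[CH:9]>>C[N:7]1[CH2:6][CH:9]=[C:1](Br)[C@H:2]1[C:4](C)=[O:10]`. On the left we read `C/[N+:7]([CH2-:6])=[CH:2]/[C:4](C)=[O:10]`, with a methyl group on N7, a methylene end at C6 and the acetyl group on C2. Its partner, `Br[C:1]#[CH:9]`, carries bromine on C1 and hydrogen on C9. Two bonds form, C2-C1 and C6-C9, and the ring that closes has five atoms: N7, C6, C9, C1 and C2.

Now we make one swap. The second member is `C=C/[CH:2]=[N+:7](\[CH2-:6])C`, with a vinyl group on C2 in place of the acetyl group, and it meets the same partner: `C=C/[CH:2]=[N+:7](/C)[CH2-:6].Br[C:1]#[CH:9]>>C=C[C@@H:2]1[N:7](C)[CH2:6][CH:9]=[C:1]1Br`. The change sits on an atom that gains a bond, at one end of the dipole.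

What might such a swap do? The forecaster reasoned that the acetyl group would drain electron density from C2 and lower the dipole's donor orbital. It reasoned that this group would also sink the separated dipole by spreading the negative charge onto the carbonyl oxygen. It thought that the vinyl group would spread that charge only somewhat and leave the donor orbital high. The forecaster concluded that the vinyl member should have the lower barrier, and it guessed a definite size for the gap.

We settle one convention now: unless the sentence names something else, read every energy as electronic energy at ωB97M-V/def2-TZVP on geometries from B3LYP-D3(BJ)/def2-SVP in the gas phase and every barrier as measured from the separated molecules. The blind forecast that the vinyl member would have the lower barrier holds: the barrier in electronic energy above the separated molecules at ωB97M-V/def2-TZVP//B3LYP-D3(BJ)/def2-SVP in the gas phase for the acetyl member, 5.2 kcal/mol, is higher than that for the vinyl member, -0.3 kcal/mol. Next, the size of the gap. The blind forecast of 3.0 kcal/mol for the gap by which the vinyl member would lie below the other, both barriers taken in electronic energy above the separated molecules at ωB97M-V/def2-TZVP//B3LYP-D3(BJ)/def2-SVP in the gas phase, came out 2.5 kcal/mol too small. Stated from one member to the other, the barrier in electronic energy above the separated molecules at ωB97M-V/def2-TZVP//B3LYP-D3(BJ)/def2-SVP in the gas phase of the vinyl member lies 5.5 kcal/mol below that of the acetyl member.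

We turn to the two transition states and take the bonds one at a time. The group stands on C2, and we start there, with C2-C1. C2-C1 at the transition state of the acetyl member, 2.53 Å, is shorter than that bond at the transition state of the vinyl member, 2.61 Å. At the other end of the dipole we ask about C6-C9. C6-C9 at the transition state of the acetyl member, 2.43 Å, is shorter than that bond at the transition state of the vinyl member, 2.52 Å. Inside each member we now set the two forming bonds side by side. C2-C1 at the transition state of the acetyl member, 2.53 Å, is longer than C6-C9, 2.43 Å. C2-C1 at the transition state of the vinyl member, 2.61 Å, is longer than C6-C9, 2.52 Å.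

Next comes progress along each bond: by bond order is meant the Wiberg bond order in the IAO basis, at B3LYP-D3(BJ)/def2-SVP. For the acetyl member, C6-C9 and C2-C1 are about equally far along at the transition state of the acetyl member. For the vinyl member, C6-C9 and C2-C1 are about equally far along at the transition state of the vinyl member. The two members are about the same in the mean share of their change in bond order that the two forming bonds have made and the synchronicity, all at the transition state. As for the place of the saddle point on the path, the transition state is early in both members.

Where does each path end? The acetyl member closes to `CC(=O)[C@@H]1C(Br)=CCN1C` and the vinyl member to `C=C[C@H]1C(Br)=CCN1C`. The reaction energy in electronic energy between the separate, relaxed molecules of the two sides at ωB97M-V/def2-TZVP//B3LYP-D3(BJ)/def2-SVP in the gas phase for the acetyl member, -77.7 kcal/mol, is higher than that for the vinyl member, -89.5 kcal/mol. Back to the barriers for a moment: the barrier in electronic energy above the separated molecules at B3LYP-D3(BJ)/def2-SVP in the gas phase for the acetyl member, 1.5 kcal/mol, is higher than that for the vinyl member, -2.3 kcal/mol.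

Does the C2-C1 distance at the transition state go along with the barrier in this pair?

In this pair the lower barrier in electronic energy above the separated molecules at ωB97M-V/def2-TZVP//B3LYP-D3(BJ)/def2-SVP in the gas phase goes with the longer C2-C1 distance at the transition state.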